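Look at this step with me and read the groups off the drawing: `C1CC[C@@:3](C2CC2)([N+:2](=[O:6])[O-:4])[CH2:7]CC1>>[O:6]=[N:2][OH:4].C1CC[C:3](C2CC2)=[CH:7]CC1`. As drawn, from left to right, this step is a five-centre loss of nitrous acid from a nitroalkane. What do you see on the left? You see one molecule, a saturated seven-membered carbon ring. One ring carbon, C3, bears a nitro group, joined through N2, and a cyclopropyl group. The neighbouring ring carbon, C7, is a methylene carbon, and H7 is one of its two hydrogens. Within the nitro group, N2 carries a formal plus charge and O4 a formal minus charge. What stands on the right? Two molecules. One is nitrous acid, an open chain of O6, N2, O4 and H7 with no formal charges. The other is a seven-membered carbon ring with one double bond, and the cyclopropyl group is attached to C3, one of its two alkene carbons. Which bonds are gone? C3-N2 breaks, and H7-C7 breaks as well. Which are new? H7-O4 forms, which puts H7 on the oxygen that bore the formal minus charge. C7-C3 rises to a double bond.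

In this class one molecule becomes two; each reaction energy is the difference between the separate, relaxed molecules of the two sides: what the product side has, less what the reactant side has; geometries, harmonic frequencies and energies are all computed at B3LYP-D3(BJ)/def2-SVP in the gas phase; each species counts as an ideal gas at 1 atm, 298.15 K. The correction of this step is -16.9 kcal/mol: its reaction energy is 24.3 kcal/mol in electronic energy and 7.4 kcal/mol in free energy. One molecule ends as two, so vibration has turned into free motion: the entropy term alone comes to -13.6 kcal/mol; the rest of the correction, -3.3 kcal/mol, is zero-point energy and thermal enthalpy. Across all classes, over 8,144 computed steps in which one molecule becomes two (none larger than 24 non-hydrogen atoms), the corrections centre on a median of -15.1 kcal/mol, with four in five between -17.1 kcal/mol and -13.3 kcal/mol; for a step whose class is not counted, that gives: electronic reaction energy less 15.1 kcal/mol, margin 2.0 kcal/mol. The margin is too narrow for some kinds of splitting, though, which take off about 18 kcal/mol. In this class by itself 66 steps are counted: a median correction of -16.3 kcal/mol, with four in five from -17.2 kcal/mol to -15.7 kcal/mol; the step told here stands inside that range. For a further step of the class: take 16.3 kcal/mol off its electronic reaction energy to obtain the one in free energy; margin 0.9 kcal/mol (how far that range reaches from its median); both margins are on the correction between the two kinds of energy, neither on the level's own error. The coarser rule, worked on this step, gives 9.2 kcal/mol where the calculation has 7.4 kcal/mol: 1.8 kcal/mol apart, inside the coarser rule's margin of 2.0 kcal/mol. The class's rule on this step: 24.3 kcal/mol less 16.3 kcal/mol gives 8.0 kcal/mol, 0.6 kcal/mol from the computed 7.4 kcal/mol, inside the class's margin of 0.9 kcal/mol; of the two the class's rule lands nearer.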